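`C[S@@:7](=[O:9])[C:2](C)(CCc1ccco1)[CH3:8]>>C[S:7][OH:9].C[C:2](CCc1ccco1)=[CH2:8]`

`C[S@@:7](=[O:9])[C:2](C)(CCC(F)(F)F)[CH3:8]>>C[S:7][OH:9].C[C:2](CCC(F)(F)F)=[CH2:8]`

Read from left to right, both reactions drawn here are of one class: each is a sulfoxide syn elimination.

The two structures differ at a single place, the end of a side chain: the 2-furyl member carries a 2-furyl group there, the trifluoromethyl member a trifluoromethyl group. The 2-furyl group is a five-membered ring of four carbons and one oxygen, attached through the ring carbon next to that oxygen; the trifluoromethyl group is a carbon bearing three fluorines. Everything else is common to both molecules. Each is a sulfoxide whose sulfur S7 bears a methyl group, the oxygen O9 and the carbon C2. C2 in turn bears two methyl groups, one of them C8, and a chain of two methylene carbons. The varied group stands at the end of that chain: on no reacting atom and on no neighbour of one, with two methylene carbons between it and C2. In both reactions the H8-O9 bond forms, the H8-C8 bond breaks and the C2-S7 bond breaks, while C8-C2 rises to a double bond and S7-O9 drops to a single bond. The products are a sulfenic acid, in which S7 keeps its methyl group and O9 carries the former H8, and an alkene with C8 as its terminal methylene; C2 of that alkene holds the remaining methyl group and the chain with the varied group.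

The two barriers have the same kind of zero: the reactant at its lowest located minimum; two barriers that lie 1.0 kcal/mol or less apart count as too close to call; all barriers here are electronic energies in the gas phase; each structure is the one optimised at B3LYP-D3(BJ)/def2-SVP, whatever the level of its energy.

At B3LYP/def2-SVP the barrier is 20.2 kcal/mol for the 2-furyl member and 21.4 kcal/mol for the trifluoromethyl member: the two lie 1.2 kcal/mol apart, and the 2-furyl member has the lower barrier.

At B3LYP-D3(BJ)/def2-SVP the calculation gives 23.2 kcal/mol for the 2-furyl member and 22.6 kcal/mol for the trifluoromethyl member; the gap, 0.6 kcal/mol, is too close to call.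

The 2-furyl member's barrier moves by +3.0 kcal/mol from B3LYP/def2-SVP to B3LYP-D3(BJ)/def2-SVP, the trifluoromethyl member's by +1.2 kcal/mol: the gap (the trifluoromethyl member's barrier less the 2-furyl member's) goes from +1.2 kcal/mol to -0.6 kcal/mol and so moves by 1.8 kcal/mol.

With 71 pairs of 85 reactions of this class counted, a single barrier moves by a median of 1.0 kcal/mol, the gap of a pair by a median of 0.5 kcal/mol, signs left aside; eight of ten gaps stay within 1.0 kcal/mol; of the 40 pairs with a called gap at B3LYP/def2-SVP the order is the same at B3LYP-D3(BJ)/def2-SVP for 33, the other way round for none and too close to call for 7; the class's count takes in this pair too.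

When a further pair of the class is taken up, the estimate of the gap at B3LYP-D3(BJ)/def2-SVP is the gap at B3LYP/def2-SVP, to within 1.0 kcal/mol in eight cases of ten; against a gap's 0.5 kcal/mol, a barrier's own median move is 1.0 kcal/mol: twice as much or more; how true either level is lies outside these numbers.

For this pair the gap's move is 1.8 kcal/mol: beyond the 1.0 kcal/mol that covers eight cases of ten; the 2-furyl member has the lower barrier at B3LYP/def2-SVP; at B3LYP-D3(BJ)/def2-SVP the two are too close to call.

How often such an estimate holds was counted on some computed cases of the class; for further cases it may hold less often.

The barriers are better taken from ωB97M-V/def2-TZVP, which on the same geometries gives 34.3 kcal/mol for the 2-furyl member and 34.5 kcal/mol for the trifluoromethyl member.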